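How does this alcohol pass two hydrogens to this imine, and how high is the climb?

Let us begin with the drawing: `C1COC([CH2:8][OH:1])O1.COC[N:9]=[CH2:7]>>C1COC([CH:8]=[O:1])O1.COC[NH:9][CH3:7]`. In the alcohol, C8 carries the hydroxyl oxygen O1, which holds H1. C8 also carries H8, and its neighbour is the ring carbon between the two oxygens of a five-membered ring. In the imine, N9 bears a methoxymethyl group and is joined by a double bond to the methylene end C7. The step drawn here, read from left to right, is an uncatalysed transfer of two hydrogens from an alcohol to an imine. Two bonds form, H8-C7 and H1-N9, and two break, H8-C8 and O1-H1. On the way, C8-O1 rises to a double bond and C7-N9 drops to a single bond.

From these structures alone, what would one expect? The forecaster expected one concerted stage through a single transition state. The forecaster reasoned that all four changes sat on one cyclic arrangement, so no discrete intermediate should appear. H1 would move from O1 to N9 as a proton shift between two heteroatoms. H8 would move from C8 to C7 as a hydride shift between carbons, and that shift should demand greater distortion and carry the barrier. The forecaster concluded that H1-N9 would change before H8-C7. The forecaster assumed that swapping an alcohol and an imine for an aldehyde and an amine would be close to thermoneutral, so the transition state should sit roughly midway.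

Now let us walk the path from the reactant end. What follows is electronic energy at B3LYP-D3(BJ)/def2-SVP in the gas phase, with each barrier counted from the complex of the two partners, wherever nothing else is named. The charges are IAO charges and the bond orders are of Wiberg's kind, in the IAO basis. Keep your eye on H1 and H8 here: 26% into the stretch of the path in which the bonds change, the electronic energy at B3LYP-D3(BJ)/def2-SVP in the gas phase stands at 21.6 kcal/mol above the complex of the two partners; H8-C7 is 1.75 Å long (bond order 0.11), H1-N9 is 1.41 Å long (0.28), H8-C8 is 1.14 Å long (0.82), O1-H1 is 1.06 Å long (0.60).

Where does the transition state lie? 45% of the stretch of the path in which the bonds change lies before the transition state. The blind forecast that the transition state would be central holds: the four forming and breaking bonds have made 50% of their change in bond order at the transition state, on average: by that measure (under 40% early, over 60% late) it is central; where it lies on the way, in per cent of the stretch, is another measure.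

How high does it stand? The calculation gives a barrier of 36.5 kcal/mol at ωB97M-V/def2-TZVP//B3LYP-D3(BJ)/def2-SVP in the gas phase, in electronic energy, above the complex of the two partners, set beside a barrier of 29.9 kcal/mol at B3LYP-D3(BJ)/def2-SVP in the gas phase, in electronic energy, above the complex of the two partners. The blind forecast of 28.0 kcal/mol for the barrier in electronic energy above the complex of the two partners at B3LYP-D3(BJ)/def2-SVP in the gas phase lies 1.9 kcal/mol under the calculated value and counts as a hit.

Do the bonds change together or one after the other? Along the path H8-C8 lags behind H1-N9, and along the path O1-H1 changes before H8-C8. Each bond also has its own mark on the stretch. O1-H1 has made half of its change by 37% of the stretch of the path in which the bonds change, and H8-C8 has made half of its change by 54% of that stretch. On the two forming bonds: the blind forecast that H1-N9 would change before H8-C7 along the path holds: along the path H8-C7 lags behind H1-N9. The forecast that the path would run in one stage holds: along the path the bonds change in one stage.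

Then look at H8 and H1 once more: 76% into the stretch of the path in which the bonds change, the electronic energy at B3LYP-D3(BJ)/def2-SVP in the gas phase stands at 15.5 kcal/mol above the complex of the two partners; H8-C7 is 1.15 Å long (bond order 0.79), H1-N9 is 1.02 Å long (0.82), H8-C8 is 1.69 Å long (0.14), O1-H1 is 1.68 Å long (0.08).

The path goes on beyond the point at 76% of that stretch: the energy there is still 13.8 kcal/mol above the minimum at the product end of the path. Last comes a reaction energy of 1.7 kcal/mol at B3LYP-D3(BJ)/def2-SVP in the gas phase, in electronic energy, between the minima at the two ends of the path.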